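A: Start with what is drawn. The reactant `C[N:8]1[C:10](=[O:7])[C:3](=O)[CH:9]=[C:4]1c1ccc(C(=O)C(F)(F)F)cc1` has a five-membered ring. On N8 sits a methyl group, C10 and C3 are neighbouring carbonyl carbons, C9 carries one hydrogen, and C4 carries a benzene ring.

B: And which bonds have to change?

A: Two bonds break, N8-C10 and C10-C3, and C10 leaves with O7 as carbon monoxide. N8-C4 rises to a double bond, C3-C9 rises to a double bond, C10-O7 rises to a triple bond, and C9-C4 drops to a single bond. For the trifluoroacetyl member the whole step reads `C[N:8]1[C:10](=[O:7])[C:3](=O)[CH:9]=[C:4]1c1ccc(C(=O)C(F)(F)F)cc1>>C/[N:8]=[C:4](\c1ccc(C(=O)C(F)(F)F)cc1)[CH:9]=[C:3]=O.[C-:10]#[O+:7]`.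

B: What varies from member to member?

A: Only the group para to C4 on the benzene ring, so it stands well outside the ring that opens. The five reactants are `CN1C(=O)C(=O)C=C1c1ccc(C(=O)C(F)(F)F)cc1`, `CN1C(=O)C(=O)C=C1c1ccc(-c2ccoc2)cc1`, `CN1C(=O)C(=O)C=C1c1ccc(-c2ccco2)cc1`, `CN1C(=O)C(=O)C=C1c1ccc(C=O)cc1` and `CN1C(=O)C(=O)C=C1c1ccc(-c2ncco2)cc1`, named trifluoroacetyl, 3-furyl, 2-furyl, formyl and oxazol-2-yl for that group.

B: They fall into two sets, then.

A: Yes. Trifluoroacetyl and formyl join the benzene ring through a carbonyl carbon. The other three join it through a carbon of a five-membered ring. In 2-furyl that carbon is next to the ring oxygen, in oxazol-2-yl it lies between nitrogen and oxygen, and in 3-furyl it has no bond to the oxygen.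

B: What would one expect from the structures alone?

A: The forecaster reasoned that the ranking would come from electronic communication of the remote group through the benzene ring with C4 and N8. It argued that a para acceptor would pull density out of C4 and N8 and would raise the barrier. A para donor should do the opposite and should lower the barrier. The forecaster judged that the 2-furyl group would be the strongest donor and would give the lowest barrier. The 3-furyl member should come next. The oxazol-2-yl group was thought to be mildly withdrawing and should sit in the middle. The formyl group should raise the barrier further. The forecaster expected the trifluoroacetyl group to be the strongest acceptor and to give the highest barrier.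

B: How high do the five barriers come out?

A: The level is ωB97M-V/def2-TZVP//B3LYP-D3(BJ)/def2-SVP in the gas phase and the energies are given in electronic energy, unless something else is named; a barrier is counted from the reactant at its lowest located minimum. The blind forecast that the barriers would rise in the order the 2-furyl member, the 3-furyl member, the oxazol-2-yl member, the formyl member and the trifluoroacetyl member stays open: the calculation does not settle it: in rising order of the barrier in electronic energy above the reactant at its lowest located minimum at ωB97M-V/def2-TZVP//B3LYP-D3(BJ)/def2-SVP in the gas phase: the trifluoroacetyl member, 42.7 kcal/mol, and the formyl member, 43.0 kcal/mol, and the oxazol-2-yl member, 43.3 kcal/mol, and the 2-furyl member, 43.5 kcal/mol, and the 3-furyl member, 43.5 kcal/mol, about the same. Across the five, the calculation has a range of 0.8 kcal/mol between the lowest and the highest value of the barrier in electronic energy above the reactant at its lowest located minimum at ωB97M-V/def2-TZVP//B3LYP-D3(BJ)/def2-SVP in the gas phase in the series.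

B: And with the method used for the geometries?

A: There the series spans a range of 1.0 kcal/mol between the lowest and the highest value of the barrier in electronic energy above the reactant at its lowest located minimum at B3LYP-D3(BJ)/def2-SVP in the gas phase in the series.

B: Does the reaction energy differ along the series?

A: The two carbonyl-bearing groups bring a reaction energy for the trifluoroacetyl member of 29.8 kcal/mol in electronic energy between the separate, relaxed molecules of the two sides at ωB97M-V/def2-TZVP//B3LYP-D3(BJ)/def2-SVP in the gas phase, and beside it a reaction energy for the formyl member of 30.2 kcal/mol in electronic energy between the separate, relaxed molecules of the two sides at ωB97M-V/def2-TZVP//B3LYP-D3(BJ)/def2-SVP in the gas phase. The five-membered rings bring a reaction energy for the 3-furyl member of 31.2 kcal/mol in electronic energy between the separate, relaxed molecules of the two sides at ωB97M-V/def2-TZVP//B3LYP-D3(BJ)/def2-SVP in the gas phase, then a reaction energy for the 2-furyl member of 31.2 kcal/mol in electronic energy between the separate, relaxed molecules of the two sides at ωB97M-V/def2-TZVP//B3LYP-D3(BJ)/def2-SVP in the gas phase, and then a reaction energy for the oxazol-2-yl member of 30.8 kcal/mol in electronic energy between the separate, relaxed molecules of the two sides at ωB97M-V/def2-TZVP//B3LYP-D3(BJ)/def2-SVP in the gas phase.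

B: Now the saddle point itself.

A: The bond orders are of Wiberg's kind, in the IAO basis, at B3LYP-D3(BJ)/def2-SVP. The transition state is late in all five members.

B: How far have the two breaking bonds come?

A: On average the two breaking bonds stand at 73% of their change in bond order at the transition state of the trifluoroacetyl member, and on average the two breaking bonds stand at 73% of their change in bond order at the transition state of the formyl member. On average the two breaking bonds stand at 74% of their change in bond order at the transition state of the 3-furyl member, and on average the two breaking bonds stand at 74% of their change in bond order at the transition state of the 2-furyl member. On average the two breaking bonds stand at 73% of their change in bond order at the transition state of the oxazol-2-yl member.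

B: How evenly do they go?

A: The calculation assigns a synchronicity of 1.00 at the transition state of the trifluoroacetyl member and a synchronicity of 1.00 at the transition state of the formyl member. Beside these stand a synchronicity of 0.98 at the transition state of the 3-furyl member, a synchronicity of 0.99 at the transition state of the 2-furyl member and a synchronicity of 0.99 at the transition state of the oxazol-2-yl member.

B: And the length of N8-C10 at that point?

A: The optimised structures show N8-C10 measuring 2.09 Å at the transition state of the trifluoroacetyl member and N8-C10 measuring 2.09 Å at the transition state of the formyl member. Next to them come N8-C10 measuring 2.08 Å at the transition state of the 3-furyl member, N8-C10 measuring 2.08 Å at the transition state of the 2-furyl member and N8-C10 measuring 2.08 Å at the transition state of the oxazol-2-yl member.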